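The reaction as drawn is `C1CC1[N+:7](=[CH2:1])[O-:2].C[C:4]#[C:6]c1ccccc1F>>C[C:4]1=[C:6](c2ccccc2F)[O:2][N:7](C2CC2)[CH2:1]1`. C1 is a bare methylene end, double-bonded to N7, and N7 also carries O2 and the cyclopropyl group. On the alkyne, C4 carries a methyl group and C6 carries a phenyl ring with a fluorine on the carbon next to the point of attachment. Two bonds form, C1-C4 and O2-C6. C1-N7 drops to a single bond, and the triple bond C4-C6 drops to a double bond. The product is a five-membered ring with the oxygen and the nitrogen side by side. The step drawn here, read from left to right, is a 1,3-dipolar cycloaddition of a nitrone to an alkyne.

From these structures the forecaster reasoned that the bare C1 would make approach easy. The forecaster judged the cyclopropyl group compact and mildly electron releasing. The forecaster thought the fluoroaryl group a weak acceptor and the methyl group a weak donor, so it judged the match of the partners mediocre. The linear alkyne would have to bend, and that bending should cost energy. The forecaster argued that the aryl group should offer some stabilization, with the oxygen on the aryl carbon. As for the energy released, the forecaster reasoned that two new sigma bonds would replace two pi bonds. The forecaster expected the product to keep a double bond conjugated with the aryl ring. The forecaster thought addition to an alkyne should release more energy than addition to an alkene, because alkyne pi bonds should be weaker per bond broken.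

How high is the climb? The level is ωB97M-V/def2-TZVP//B3LYP-D3(BJ)/def2-SVP in the gas phase, the energies are given in electronic energy and a barrier is counted from the separated molecules, unless something else is named. The calculation gives a barrier of 15.1 kcal/mol at ωB97M-V/def2-TZVP//B3LYP-D3(BJ)/def2-SVP in the gas phase, in electronic energy, above the separated molecules. The blind forecast of 15.0 kcal/mol for the barrier in electronic energy above the separated molecules at ωB97M-V/def2-TZVP//B3LYP-D3(BJ)/def2-SVP in the gas phase proved 0.1 kcal/mol too low, which counts as a hit. That count starts from the separated molecules. The two partners also form a complex, which is a starting point of its own. Counting from that complex, the path has a barrier of 21.0 kcal/mol at ωB97M-V/def2-TZVP//B3LYP-D3(BJ)/def2-SVP in the gas phase, in electronic energy, above the complex of the two partners.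

Now keep the geometries and swap the method used for the energy. On the geometries optimised at B3LYP-D3(BJ)/def2-SVP, the saddle point's and those of the minima on both sides, the barrier in electronic energy above the separated molecules in the gas phase comes to 8.9 kcal/mol at B3LYP-D3(BJ)/def2-SVP, 16.5 kcal/mol at B3LYP/6-31G(d), 12.8 kcal/mol at M06-2X/6-31G(d), 12.1 kcal/mol at PBE0-D3(BJ)/def2-TZVP and 15.1 kcal/mol at ωB97M-V/def2-TZVP. Each method can also be held against the one that made the geometries. Taken one at a time, in electronic energy in the gas phase, the change from B3LYP-D3(BJ)/def2-SVP to B3LYP/6-31G(d)//B3LYP-D3(BJ)/def2-SVP raises the barrier, counted from the separated molecules, by 7.6 kcal/mol. Next, in electronic energy in the gas phase, the change from B3LYP-D3(BJ)/def2-SVP to M06-2X/6-31G(d)//B3LYP-D3(BJ)/def2-SVP raises the barrier, counted from the separated molecules, by 3.9 kcal/mol. Then, in electronic energy in the gas phase, the change from B3LYP-D3(BJ)/def2-SVP to PBE0-D3(BJ)/def2-TZVP//B3LYP-D3(BJ)/def2-SVP raises the barrier, counted from the separated molecules, by 3.2 kcal/mol.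

The step leads to the ring `CC1=C(c2ccccc2F)ON(C2CC2)C1`. The two sides show a -48.6 kcal/mol reaction energy at ωB97M-V/def2-TZVP//B3LYP-D3(BJ)/def2-SVP in the gas phase, in electronic energy, between the separate, relaxed molecules of the two sides. The blind forecast of -40.0 kcal/mol for the reaction energy in electronic energy between the separate, relaxed molecules of the two sides at ωB97M-V/def2-TZVP//B3LYP-D3(BJ)/def2-SVP in the gas phase proved 8.6 kcal/mol too high. The path has a -40.1 kcal/mol reaction energy at ωB97M-V/def2-TZVP//B3LYP-D3(BJ)/def2-SVP in the gas phase, in electronic energy, between the minima at the two ends of the path. The geometry's own method has a -36.4 kcal/mol reaction energy at B3LYP-D3(BJ)/def2-SVP in the gas phase, in electronic energy, between the minima at the two ends of the path.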